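I look at what sits on the reacting atoms in `CC(C)[N:9]=[N+:2]=[N-:5].COC(=O)C[C:3]#[CH:8]>>COC(=O)C[c:3]1[n:5][n:2][n:9](C(C)C)[cH:8]1`. N9 carries an isopropyl group. N5 is the bare end of the azide, and N2 stands between N9 and N5. C8 carries only hydrogen. C3 carries a methylene, and the ester group hangs on that methylene. Two bonds form: N9-C8 and N5-C3. The drawn product has a ring of five atoms.

The step drawn here, read from left to right, is a 1,3-dipolar cycloaddition of an azide to an alkyne.

The forecaster reasoned that the azide would have to bend at N2. It expected the alkyne to bend at both carbons. The forecaster argued that the isopropyl group would give the azide no electronic activation. It reasoned that the methylene would keep the ester group out of conjugation with the triple bond, so the alkyne should count as essentially unactivated. The barrier should then be that of the bare distortion. The forecaster thought that two pi bonds and a weak azide linkage would be traded for a ring with two new sigma bonds. It expected that trade to release energy.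

Now I need a number. Here the level is ωB97M-V/def2-TZVP//B3LYP-D3(BJ)/def2-SVP in the gas phase, energies are told in electronic energy and a barrier is measured from the separated molecules, save where something else is named. The calculation puts the climb at a barrier of 19.5 kcal/mol at ωB97M-V/def2-TZVP//B3LYP-D3(BJ)/def2-SVP in the gas phase, in electronic energy, above the separated molecules. The blind forecast of 25.0 kcal/mol for the barrier in electronic energy above the separated molecules at ωB97M-V/def2-TZVP//B3LYP-D3(BJ)/def2-SVP in the gas phase came out 5.5 kcal/mol too high.

That is my reference. I change one thing at a time, and the kind of energy comes next. With zero-point energy in, I write down a barrier of 20.3 kcal/mol at ωB97M-V/def2-TZVP//B3LYP-D3(BJ)/def2-SVP in the gas phase, in electronic energy with zero-point energy, above the separated molecules. Enthalpy is my next stop, and there I have a barrier of 20.0 kcal/mol at ωB97M-V/def2-TZVP//B3LYP-D3(BJ)/def2-SVP in the gas phase, in enthalpy, above the separated molecules. Free energy comes after that, and I note a barrier of 31.8 kcal/mol at ωB97M-V/def2-TZVP//B3LYP-D3(BJ)/def2-SVP in the gas phase, in free energy (harmonic, 1 atm), above the separated molecules. Treating the low modes separately gives a barrier of 33.2 kcal/mol at ωB97M-V/def2-TZVP//B3LYP-D3(BJ)/def2-SVP in the gas phase, in free energy (low modes after Grimme, 1 atm), above the separated molecules.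

One choice remains. A standard state fixes the concentration at which a free energy is counted: a pressure of an atmosphere for a gas, a mole per litre for a dissolved species. Moving to that second convention, I take a barrier of 29.9 kcal/mol at ωB97M-V/def2-TZVP//B3LYP-D3(BJ)/def2-SVP in the gas phase, in free energy (harmonic, 1 M), above the separated molecules. With the low modes treated as before, I get a barrier of 31.4 kcal/mol at ωB97M-V/def2-TZVP//B3LYP-D3(BJ)/def2-SVP in the gas phase, in free energy (low modes after Grimme, 1 M), above the separated molecules.

Now I turn to the starting point. The two partners can also begin as a complex, and from there the calculation yields a barrier of 22.4 kcal/mol at ωB97M-V/def2-TZVP//B3LYP-D3(BJ)/def2-SVP in the gas phase, in electronic energy, above the complex of the two partners. I check the gap between the two zeros. Counted from the complex of the two partners the barrier in electronic energy at B3LYP-D3(BJ)/def2-SVP in the gas phase is 4.5 kcal/mol higher than counted from the separated molecules. The depth of the complex is no sharp number here: in a double-zeta basis close partners borrow each other's basis functions, and that lowers both the complex and the transition state by a few kcal/mol against the separated molecules. In free energy, the same start gives a barrier of 25.8 kcal/mol at ωB97M-V/def2-TZVP//B3LYP-D3(BJ)/def2-SVP in the gas phase, in free energy (harmonic, 1 M), above the complex of the two partners.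

Last, I follow the step to its end. The two sides differ by a -77.9 kcal/mol reaction energy at ωB97M-V/def2-TZVP//B3LYP-D3(BJ)/def2-SVP in the gas phase, in electronic energy, between the separate, relaxed molecules of the two sides. The blind forecast of -62.0 kcal/mol for the reaction energy in electronic energy between the separate, relaxed molecules of the two sides at ωB97M-V/def2-TZVP//B3LYP-D3(BJ)/def2-SVP in the gas phase came out 15.9 kcal/mol too high. The path itself has a -73.3 kcal/mol reaction energy at ωB97M-V/def2-TZVP//B3LYP-D3(BJ)/def2-SVP in the gas phase, in electronic energy, between the minima at the two ends of the path. I also note a -71.8 kcal/mol reaction energy at B3LYP-D3(BJ)/def2-SVP in the gas phase, in electronic energy, between the minima at the two ends of the path.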